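Look with me at what sits on the reacting atoms in this reaction: `Clc1ccccc1[C@H:8]1C[CH:9]=[CH:6][CH:7]=[CH:5]1>>Clc1ccccc1[C:8]1=[CH:5][CH:7]=[CH:6][CH2:9]C1`. You can see that C8 bears a phenyl ring with a chlorine ortho to the point of attachment, and that it also bears H8, so C8 is a ring carbon with four single bonds. The step drawn here, read from left to right, is a [1,5]-sigmatropic hydrogen shift.

What is the reactant? It is a cyclohexadiene, a six-membered carbon ring with the chlorophenyl group on its one substituted carbon. Go round the ring from C8 and you meet C5, C7, C6, C9, and then an unlabelled methylene group that closes back onto C8. The two double bonds of the ring are C5-C7 and C6-C9, and the single bond C7-C6 joins them. C5, one end of the diene, is bonded to C8; C9, the other end, is bonded to the methylene group.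

Where does the hydrogen go? H8 starts on C8 and goes to C9, so the H8-C8 bond breaks and the H8-C9 bond forms. What do the ring bonds do? C5-C7 drops to a single bond, C6-C9 drops to a single bond, C8-C5 rises to a double bond, and C7-C6 rises to a double bond. The chlorophenyl ring has no bond that changes, and the unlabelled methylene group keeps its two hydrogens.

What is new in the product, `Clc1ccccc1[C:8]1=[CH:5][CH:7]=[CH:6][CH2:9]C1`? You now have a diene running over C8, C5, C7 and C6, with the chlorophenyl group on its end carbon C8, which bears no hydrogen. C9 has become a methylene carbon bearing the former H8 and one further hydrogen, and the stereocentre drawn at C8 is gone.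

Electronic energies in the gas phase, barriers from the reactant at its lowest located minimum; both levels on geometries from B3LYP-D3(BJ)/def2-SVP. +0.6 kcal/mol: by so much this step's barrier moves from B3LYP-D3(BJ)/def2-SVP, 40.7 kcal/mol, to B3LYP-D3(BJ)/def2-TZVP, 41.3 kcal/mol. For that change the class's median is +1.4 kcal/mol over 502 steps computed alike; eight of ten lie between +0.7 kcal/mol and +1.9 kcal/mol; this step lies under the lower end of that span. For a next step of this class computed alike: add the class's median to the barrier at B3LYP-D3(BJ)/def2-SVP and allow for 0.7 kcal/mol: so near the sum came to the barrier at B3LYP-D3(BJ)/def2-TZVP in eight of ten or more of these steps. Held against this step: the sum, 42.1 kcal/mol, lies 0.8 kcal/mol from the barrier at B3LYP-D3(BJ)/def2-TZVP, 41.3 kcal/mol: outside the allowance.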